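`C[C:5]([CH3:9])=[C:6](C)[C:4](c1ccc(Br)cc1)=[O:7]`

The carbonyl carbon C4 carries O7 and a bromophenyl group. Its neighbour C6 bears a methyl group and is double-bonded to C5, and C5 bears two methyl groups, one of which is C9 with its hydrogen H9. The step as drawn is `C[C:5]([CH3:9])=[C:6](C)[C:4](c1ccc(Br)cc1)=[O:7]>>C[C:5](=[CH2:9])/[C:6](C)=[C:4](/c1ccc(Br)cc1)[OH:7]`. H9-O7 forms and H9-C9 breaks, C9-C5 and C6-C4 each rise to a double bond, and C5-C6 and C4-O7 each drop to a single bond.

The step drawn here, read from left to right, is a [1,5] sigmatropic shift of hydrogen from a methyl group, cis to the carbonyl group, to the oxygen of an enone or enal, giving a dienol.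

The forecaster reasoned that the carbon-hydrogen bond would have to stretch substantially in a cyclic array with the migrating hydrogen off a straight line. It expected the oxygen to lower the cost somewhat relative to an all-carbon case. It judged that the substituents would give the step no real help. For the energy of the product, the forecaster reasoned that trading a carbonyl double bond for a carbon-carbon double bond and an oxygen-hydrogen bond should cost energy in a ketone. It expected conjugation to stay roughly equal on the two sides. Relief at the tetrasubstituted alkene of the reactant should offset part of that cost, the forecaster concluded, with the dienol expected to lie above the ketone.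

Turning to the calculation, here the level is ωB97M-V/def2-TZVP//B3LYP-D3(BJ)/def2-SVP in the gas phase, energies are told in electronic energy and a barrier is measured from the reactant at its lowest located minimum, save where something else is named. The calculation finds a barrier of 31.8 kcal/mol in electronic energy above the reactant at its lowest located minimum at ωB97M-V/def2-TZVP//B3LYP-D3(BJ)/def2-SVP in the gas phase. The blind forecast of 38.0 kcal/mol for the barrier in electronic energy above the reactant at its lowest located minimum at ωB97M-V/def2-TZVP//B3LYP-D3(BJ)/def2-SVP in the gas phase came out 6.2 kcal/mol too high.

Zero-point motion comes in next, with a barrier of 29.3 kcal/mol in electronic energy with zero-point energy above the reactant at its lowest located minimum at ωB97M-V/def2-TZVP//B3LYP-D3(BJ)/def2-SVP in the gas phase. The thermal terms of the enthalpy then give a barrier of 28.5 kcal/mol in enthalpy above the reactant at its lowest located minimum at ωB97M-V/def2-TZVP//B3LYP-D3(BJ)/def2-SVP in the gas phase. For the enthalpy a second count exists: at B3LYP-D3(BJ)/def2-SVP in the gas phase, enthalpy in place of electronic energy lowers the barrier, counted from the reactant at its lowest located minimum, by 3.3 kcal/mol. The harmonic free energy comes to a barrier of 30.9 kcal/mol in free energy (harmonic, 1 atm) above the reactant at its lowest located minimum at ωB97M-V/def2-TZVP//B3LYP-D3(BJ)/def2-SVP in the gas phase. At B3LYP-D3(BJ)/def2-SVP in the gas phase, free energy (harmonic, 1 atm) in place of electronic energy moves the barrier, counted from the reactant at its lowest located minimum, by 0.9 kcal/mol: the two values count as about the same. For the other standard state, the harmonic treatment has a barrier of 30.9 kcal/mol in free energy (harmonic, 1 M) above the reactant at its lowest located minimum at ωB97M-V/def2-TZVP//B3LYP-D3(BJ)/def2-SVP in the gas phase.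

The treatment of low modes after Grimme places each vibration's entropy between that of a harmonic oscillator and that of a free rotor, the softer vibrations closer to the rotor, while zero-point energy and enthalpy stay harmonic. That treatment yields a barrier of 30.4 kcal/mol in free energy (low modes after Grimme, 1 atm) above the reactant at its lowest located minimum at ωB97M-V/def2-TZVP//B3LYP-D3(BJ)/def2-SVP in the gas phase. For the remaining standard state it comes out as a barrier of 30.4 kcal/mol in free energy (low modes after Grimme, 1 M) above the reactant at its lowest located minimum at ωB97M-V/def2-TZVP//B3LYP-D3(BJ)/def2-SVP in the gas phase.

From where is the count made? The minimum at the reactant end of the path serves as a starting point of its own, and from there the step has a barrier of 31.8 kcal/mol in electronic energy above the minimum at the reactant end of the path at ωB97M-V/def2-TZVP//B3LYP-D3(BJ)/def2-SVP in the gas phase.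

The step leads to the dienol. The step carries a reaction energy that comes to 10.6 kcal/mol in electronic energy between the minima at the two ends of the path at ωB97M-V/def2-TZVP//B3LYP-D3(BJ)/def2-SVP in the gas phase. The path shows a reaction energy that comes to 11.3 kcal/mol in electronic energy between the minima at the two ends of the path at B3LYP-D3(BJ)/def2-SVP in the gas phase. The two species show a reaction energy that comes to 10.7 kcal/mol in electronic energy between the reactant and the product, each at its lowest located minimum at ωB97M-V/def2-TZVP//B3LYP-D3(BJ)/def2-SVP in the gas phase. The blind forecast of 11.0 kcal/mol for the reaction energy in electronic energy between the reactant and the product, each at its lowest located minimum at ωB97M-V/def2-TZVP//B3LYP-D3(BJ)/def2-SVP in the gas phase came out 0.3 kcal/mol too high, which counts as a hit.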